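The step is drawn with labels as `c1(C(NCc2cc(cc(c2)F)Cl)=O)[c:1]c(c(cc1)Sc1ccc(cc1)Cl)N(C(C)=O)C[CH:7]=[CH2:2]>>c1(Sc2ccc(Cl)cc2)c2N(C[C@@H:7]([c:1]2c(C(NCc2cc(F)cc(c2)Cl)=O)cc1)[CH2:2])C(C)=O`. In the reactant, C1 is a carbon of the central benzene ring and carries the unpaired electron. One ring neighbour of C1 bears an amide group, whose nitrogen holds a benzyl group with chlorine and fluorine on its ring. The other ring neighbour of C1 bears a second nitrogen, and the next ring carbon along carries a sulfur linked to a chlorophenyl group. The second nitrogen holds an acetyl group and an allyl group, and the double bond of that allyl group joins C7 to the terminal methylene carbon C2. A single methylene group separates C7 from the nitrogen.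

The reaction is a five-membered ring closure by an aryl radical onto an allyl group.

In the same step, C7-C1 forms and C2-C7 becomes single. In the product, C7 is a ring atom and C2 is a radical methylene carbon outside the new ring. How far apart are C7 and C1 at the saddle point? How much has the double bond stretched there? The transition state has C7-C1 at 2.26 Å at the saddle point and C2-C7 measuring 1.35 Å at the saddle. For comparison, the optimised structures have a C2-C7 distance of 1.33 Å at the reactant end and C2-C7 measuring 1.48 Å at the product end. The new bond appears with C7-C1 at 1.53 Å at the path's end.

What remains open is the energy: what is the barrier, and where does the step finish? The energies and structures come from a neural network potential, OrbMol v2. Counting starts at the starting minimum, with gas-phase electronic energy. The ring closure has a 4.2 kcal/mol barrier. The calculation places the step at a reaction energy of -29.2 kcal/mol, from the first minimum to the last. The path was followed from one starting conformer. The potential was trained to match ωB97M-V in def2-TZVPD.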